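How high is the barrier of this step, when one saddle point seems to have so many numbers attached to it?

The bonds to make can be read off the labelled reaction, `Cl[C:3]([CH:5]=[C:8]=[O:6])=[O:4].C[C:2](C(F)(F)F)=[O:7]>>C[C@:2]1(C(F)(F)F)[O:4][C:3](Cl)=[CH:5][C:8](=[O:6])[O:7]1`: O4-C2 forms and C8-O7 forms, and no bond breaks outright. Look at the rest of the drawing with me. C3-C5 rises to a double bond, while O4-C3, C5-C8 and C2-O7 each drop to a single bond. The chlorine stays on C3, and the methyl and trifluoromethyl groups stay on C2, which ends up as a ring atom bonded to O4 and O7.

The step drawn here, read from left to right, is a [4+2] cycloaddition of an alpha-oxoketene with a carbonyl compound to a 1,3-dioxin-4-one.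

That tells us what has to happen, and it leaves two things open. How high is the saddle point between these two ends? And what becomes of that height when we change the kind of energy we quote, while the saddle point itself stays where it is?

Let us fix the ground first: energies are given in electronic energy at ωB97M-V/def2-TZVP//B3LYP-D3(BJ)/def2-SVP in the gas phase, unless something else is named, and a barrier is counted from the separated molecules. On that footing, the step has a barrier in electronic energy above the separated molecules at ωB97M-V/def2-TZVP//B3LYP-D3(BJ)/def2-SVP in the gas phase that comes to 7.3 kcal/mol. This is our reference, and each number below belongs to the same saddle point and the same separated molecules.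

Now take the kinds of energy one at a time. The first correction is zero-point energy, and with it the step shows a barrier in electronic energy with zero-point energy above the separated molecules at ωB97M-V/def2-TZVP//B3LYP-D3(BJ)/def2-SVP in the gas phase that comes to 9.1 kcal/mol.

The enthalpy of activation is the enthalpy of the saddle point minus that of the separated molecules: the heat taken up at constant pressure in reaching the saddle point. For this step the calculation arrives at a barrier in enthalpy above the separated molecules at ωB97M-V/def2-TZVP//B3LYP-D3(BJ)/def2-SVP in the gas phase that comes to 8.3 kcal/mol.

Free energy is the next rung, and here the step carries a barrier in free energy (harmonic, 1 atm) above the separated molecules at ωB97M-V/def2-TZVP//B3LYP-D3(BJ)/def2-SVP in the gas phase that comes to 23.1 kcal/mol. Going from electronic energy to free energy (harmonic, 1 atm) at B3LYP-D3(BJ)/def2-SVP in the gas phase raises the barrier, counted from the separated molecules, by 15.8 kcal/mol.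

Two choices remain. The treatment of the low modes comes first, and that choice brings a barrier in free energy (low modes after Grimme, 1 atm) above the separated molecules at ωB97M-V/def2-TZVP//B3LYP-D3(BJ)/def2-SVP in the gas phase that comes to 23.5 kcal/mol. The standard state comes next, and for the harmonic treatment the step then has a barrier in free energy (harmonic, 1 M) above the separated molecules at ωB97M-V/def2-TZVP//B3LYP-D3(BJ)/def2-SVP in the gas phase that comes to 21.2 kcal/mol. With both choices made at once, the calculation arrives at a barrier in free energy (low modes after Grimme, 1 M) above the separated molecules at ωB97M-V/def2-TZVP//B3LYP-D3(BJ)/def2-SVP in the gas phase that comes to 21.6 kcal/mol.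

Where does the step lead?

The step has a -13.6 kcal/mol reaction energy in electronic energy between the minima at the two ends of the path at ωB97M-V/def2-TZVP//B3LYP-D3(BJ)/def2-SVP in the gas phase. The path also has a -11.9 kcal/mol reaction energy in electronic energy between the minima at the two ends of the path at B3LYP-D3(BJ)/def2-SVP in the gas phase.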